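The question is what the step `CC[C@:9]1(c2ccccn2)[CH2:5][C:8](=O)[O:7]1>>CC[C:9](c1ccccn1)=[O:7].O=[C:8]=[CH2:5]` does to the bonds of the four-membered lactone, and how high its barrier is.

C9 is the ring carbon that carries the substituents: an ethyl group and a pyridine ring, joined through the pyridine carbon next to the nitrogen. Its two remaining bonds go to the ring oxygen O7 and to the methylene carbon C5, which makes C9 a stereocentre. C5 bears two hydrogens and links C9 to the carbonyl carbon C8. C8 carries the carbonyl oxygen outside the ring and is bonded to O7, so C9, C5, C8 and O7 make up a ring of four atoms.

Now the right-hand side. The first product, `CC[C:9](=[O:7])c1ccccn1`, is a ketone: C9 keeps the ethyl group and the pyridine ring, and O7 is now its carbonyl oxygen. The second product, `[CH2:5]=[C:8]=O`, is ketene: C5 with its two hydrogens, and C8 with the carbonyl oxygen it already had. So one molecule gives two, and each of the four ring bonds changes. C5-C9 breaks and O7-C8 breaks; these two bonds share no atom, and the ring comes apart into the pair C9 and O7 and the pair C5 and C8. C5-C8 rises to a double bond. C9-O7 rises to a double bond. Counting neighbours, C9 goes from four to three, C8 from three to two, C5 from four to three and O7 from two to one. The ethyl group and the pyridine ring stand outside all of this, and no structure on either side bears a formal charge. C9 is no longer a stereocentre in the ketone.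

How high is the barrier to this opening of the ring?

Energies are electronic, at B3LYP-D3(BJ)/def2-SVP; the barrier is counted from the minimum at the reactant end of the path; each number in a solvent rests on single points at the gas-phase geometries and is set against the gas phase; 0.5 kcal/mol or less counts as about the same. The calculation finds a barrier of 48.3 kcal/mol in the gas phase. With the conductor-like model, acetonitrile raises the barrier by 0.3 kcal/mol; toluene raises it by 0.2 kcal/mol: both count as about the same as in the gas phase. With SMD, acetonitrile raises the barrier by 0.6 kcal/mol; toluene raises it by 0.5 kcal/mol: the second counts as about the same as in the gas phase. Which of the two continuum models is used, the conductor-like one or SMD, moves the barrier by no more than 0.5 kcal/mol for either solvent. Charges are IAO charges. The labelled atoms are C5, C8, O7 and C9 of the lactone ring as drawn, and at them C5-C9 and O7-C8 break, and C5-C8 and C9-O7 rise to double bonds. Signs aside, the labelled atoms bear 0.16 e more charge at the transition state than at the reactant end of the path. Of every 100 steps computed alike whose labelled atoms bear over 0.10 e more charge, signs aside, at the transition state, acetonitrile in the conductor-like model lowers the barrier in 64, leaves it about the same in 20 and raises it in 16: this step is one of the 20 with about the same barrier; in SMD acetonitrile raises this step's barrier. This step's gas-phase barrier is better taken from ωB97M-V/def2-TZVP, which on the same geometries gives 55.6 kcal/mol.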